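Which bonds have to be made and broken in `CO[C:10]([CH-:4][N+:8](C)=[CH2:2])=[C:3](C)[CH3:5]>>CO/[C:10](=[CH:4]/[N:8](C)[CH3:2])[C:3](C)=[CH2:5]`, and what does each side of the step look like?

One bond has to be made, H5-C2, and one has to be broken, H5-C5. As drawn, from left to right, this step is a [1,6] shift of hydrogen from a methyl group, cis to the dipole on the far carbon of the vinyl group, to the methylene end of a vinyl azomethine ylide, giving an N-methyl-1-aminodiene. On the left side the molecule carries two formal charges, a plus on N8 and a minus on C4, and N8-C2 is drawn as a double bond. C2 is a methylene carbon there, with two hydrogens, and C5 is a methyl carbon on C3, with H5 as one of its three hydrogens. C3-C10 is the double bond of the vinyl group, and a methoxy group sits on C10. On the right side C2 carries the former H5 as its third hydrogen and is a methyl carbon on N8, and C5 has two hydrogens left as a terminal methylene carbon. N8-C2 drops to a single bond, and C3-C10 drops to a single bond. C5-C3 rises to a double bond, and C10-C4 rises to a double bond. Those two double bonds, joined through C3-C10, are the diene of the product. Neither N8 nor C4 has a formal charge as drawn on the right, and N8 holds two methyl groups there. The drawing places N8 and the methoxy group trans across C10-C4.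

Energies, geometries and harmonic frequencies alike come from B3LYP-D3(BJ)/def2-SVP, gas phase; both reaction energies are differences between the reactant and the product, each at its lowest located minimum, product side less reactant side; in this class one molecule becomes another. The correction of this step is +0.7 kcal/mol: its reaction energy is -17.3 kcal/mol in electronic energy and -16.6 kcal/mol with zero-point energy. Zero-point energy is what vibrations hold even at absolute zero, and the correction is its change from the reactant side to the product side; as many molecules leave as entered, and what changes is how stiff the vibrations are. Taking every class together, over 17,607 computed steps in which one molecule becomes another, none larger than 26 non-hydrogen atoms, the median correction is 0.0 kcal/mol, four in five from -0.9 kcal/mol to +1.9 kcal/mol; so the rule by the count of molecules reads, for a step of no known class: its electronic reaction energy unchanged, with 1.9 kcal/mol as the margin. Counting this class alone, 127 steps give a median correction of +1.0 kcal/mol, four in five between +0.6 kcal/mol and +1.6 kcal/mol; the step told here stands inside that range. To estimate the reaction energy with zero-point energy of a further step of this class, add 1.0 kcal/mol to its electronic reaction energy and allow a margin of 0.6 kcal/mol, that range's farthest reach from its median, which covers at least four in five of the counted steps; both margins are on the correction between the two kinds of energy, neither on the level's own error; 0.6 kcal/mol on a median correction of 1.0 kcal/mol: more than half: what the class adds for a further step is the direction of the correction more than a number. On this step the rule by the count of molecules adds nothing: -17.3 kcal/mol against -16.6 kcal/mol computed, 0.7 kcal/mol apart, inside the count's margin of 1.9 kcal/mol. By the class's rule the estimate is -17.3 kcal/mol plus 1.0 kcal/mol, or -16.3 kcal/mol: a gap of 0.3 kcal/mol to the computed -16.6 kcal/mol, inside that rule's margin of 0.6 kcal/mol; the nearer estimate is the class's.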